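Read the groups off the drawing: `c1(C)c(c(ccc1)C)N(C(CCl)=O)[C:9](c1cc(Cl)c(Cl)cc1)=[CH2:7].C[C:6](C)C>>c1(ccc([C:9](N(c2c(cccc2C)C)C(CCl)=O)[CH2:7][C:6](C)(C)C)cc1Cl)Cl`. C7 is a bare methylene end of the double bond. Its neighbour C9 carries the dichlorophenyl ring and the amide nitrogen, and that nitrogen bears a chloroacetyl group and a dimethylphenyl ring. C6 is the central carbon of the tert-butyl radical, with three methyl groups on it. What happens here is an attack of a carbon radical at the methylene carbon of a vinyl arene. C7-C6 forms, and C7-C9 drops to a single bond.

The forecaster reasoned that the ring and the nitrogen lone pair should stabilise the new radical on C9. It reasoned that a clearly exothermic step should have an early transition state, with the forming bond long. The forecaster judged the tert-butyl radical to be nucleophilic, so the pull of the two ring chlorines and the chloroacetyl group should help it. The forecaster expected the dimethylphenyl amide group to twist the rings out of conjugation, which should raise the barrier. It thought that dispersion contact between the two partners would be partly lost at the transition state, and that this loss would add to the barrier.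

How far apart are C7 and C6 at the saddle? The computed structure has a C7-C6 separation of 2.35 Å at the transition state, and the product has C7-C6 measuring 1.56 Å at the end of the path. On the forming bond, the blind guess of 2.31 Å for C7-C6 at the transition state was 0.04 Å too short. For the alkene bond the calculation finds C7-C9 at 1.33 Å at the path's reactant end, then a C7-C9 distance of 1.35 Å at the transition state and a C7-C9 distance of 1.50 Å at the product end.

How high is the climb? A neural network potential named OrbMol v2 provided energies and geometries. Barriers start from the complex of both partners, as gas-phase electronic energy. This addition has a barrier that comes to 6.5 kcal/mol. The blind forecast of 7.5 kcal/mol for the barrier turned out 1.0 kcal/mol too high. The whole step carries a -25.9 kcal/mol reaction energy between the two end minima. The barrier counts from a single conformer and arrangement of the partners, and a lower one may exist. The potential imitates ωB97M-V in def2-TZVPD.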